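Student: How high is the barrier of the step `CC(C)/[CH:2]=[S+:6]/[O-:4].FC(F)(F)[CH:9]=[CH2:8]>>CC(C)[C@@H:2]1[S:6][O:4][CH2:8][C@H:9]1C(F)(F)F`, and what does its transition state look like?

Tutor: Let us begin with somebody who had only the structures to go on. The forecaster's first thought on seeing the structures was that the trifluoromethyl group would lower the empty pi orbital of the alkene. As drawn, from left to right, this step is a 1,3-dipolar cycloaddition of a sulfine (a thiocarbonyl oxide) to an alkene. Partner A is `CC(C)/[CH:2]=[S+:6]/[O-:4]`, which bears C2, O4 and S6, and partner B is `[CH2:8]=[CH:9]C(F)(F)F`, which bears C8 and C9.

Before anything else, read the drawing slowly. C2 carries the isopropyl group and is double-bonded to S6. S6 bears the formal positive charge, and O4 bears the formal negative charge. On the other molecule, C9 carries the trifluoromethyl group and C8 is a bare methylene end, and these two atoms share the double bond. C2-C9 and O4-C8 are the new bonds, and they close a five-membered ring of C2, S6, O4, C8 and C9. As drawn, C2-S6 and C9-C8 each drop to a single bond, while S6-O4 is drawn single on both sides.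

Now follow the forecaster's reasoning from there. The forecaster reasoned that C2-C9 would be the less advanced bond because it joins the two substituted ends. It expected O4 to reach the unsubstituted end C8 more closely. It guessed a length for each of the two bonds. The forecaster judged the sulfine to be a moderately reactive dipole. It reasoned that bending the dipole and pyramidalizing the alkene carbons would still cost energy. It guessed a barrier from these thoughts. The forecaster pictured partial bonds and a ring still open at the saddle point, and it concluded that the transition state would sit centrally on the path.

Now we can open the calculation, starting with the geometry. The optimised saddle point has C2-C9 measuring 2.32 Å at the transition state, and the forecast of 2.35 Å for C2-C9 was 0.03 Å too long, which counts as a hit. At the oxygen end of the ring the same structure has O4-C8 measuring 2.02 Å. The forecast of 2.05 Å for O4-C8 was 0.03 Å too long, which counts as a hit. The finished ring has C2-C9 measuring 1.55 Å at the product end of the path and O4-C8 measuring 1.41 Å.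

Lengths are one way of looking at a bond, and bond orders are another. Here charges are IAO charges and bond orders are Wiberg bond orders in the IAO basis, at B3LYP-D3(BJ)/def2-SVP. The two new contacts appear as C2-C9 with a bond order of 0.34 at the transition state and O4-C8 with a bond order of 0.40. The three other bonds of the reacting atoms appear as C2-S6 with a bond order of 1.35, C9-C8 with a bond order of 1.49 and S6-O4 with a bond order of 1.12. The saddle point also has a net charge of 0.01 e on partner A at the transition state and a net charge of -0.01 e on partner B at the transition state.

How far have the new bonds come? C2-C9 has covered 35% of the way to its product bond order at the transition state, and O4-C8 has covered 39% of the way to its product bond order. O4-C8 and C2-C9 are about equally far along at the transition state. On average the two forming bonds stand at 37% of their change in bond order at the transition state. The blind forecast that the transition state would be central does not hold: the saddle point is early.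

That leaves the energies. For these, one convention applies: barriers are counted from the separated molecules; unless something else is named they are given in electronic energy, in the gas phase, at ωB97M-V/def2-TZVP//B3LYP-D3(BJ)/def2-SVP. The path has a single stage. Look at the frontier orbitals of the two partners. The gap from the HOMO of partner B to the LUMO of partner A at B3LYP-D3(BJ)/def2-SVP, 6.5 eV, is larger than the gap from the HOMO of partner A to the LUMO of partner B at B3LYP-D3(BJ)/def2-SVP, 5.8 eV. Then comes the price of bending each partner into its saddle-point shape. The electronic distortion energy of partner A at B3LYP-D3(BJ)/def2-SVP in the gas phase, 13.3 kcal/mol, is larger than that of partner B, 9.8 kcal/mol. Against that price stands an electronic interaction energy of -16.1 kcal/mol between the two distorted partners at the transition state at B3LYP-D3(BJ)/def2-SVP in the gas phase. The step as a whole has a reaction energy in electronic energy between the separate, relaxed molecules of the two sides at ωB97M-V/def2-TZVP//B3LYP-D3(BJ)/def2-SVP in the gas phase that comes to -37.8 kcal/mol.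

Finally, your question about the height of the climb. The barrier in electronic energy above the separated molecules in the gas phase, always with the saddle point and the minima on both sides as optimised at B3LYP-D3(BJ)/def2-SVP, comes to 6.9 kcal/mol at B3LYP-D3(BJ)/def2-SVP, 7.5 kcal/mol at B3LYP-D3(BJ)/6-31G(d), 15.7 kcal/mol at ωB97X-D/6-311+G(d,p), 11.8 kcal/mol at ωB97X-D/def2-SVP and 19.0 kcal/mol at ωB97M-V/def2-TZVP. The blind forecast of 18.0 kcal/mol for the barrier in electronic energy above the separated molecules at ωB97M-V/def2-TZVP//B3LYP-D3(BJ)/def2-SVP in the gas phase was 1.0 kcal/mol too low, which counts as a hit.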